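`C[N+:1](=[CH2:6])[CH2-:7].CO[CH:5]=[CH2:4]>>CO[C@H:5]1[CH2:7][N:1](C)[CH2:6][CH2:4]1`

`C=C/[CH:6]=[N+:1](/C)[CH2-:7].CO[CH:5]=[CH2:4]>>C=C[C@@H:6]1[N:1](C)[CH2:7][C@@H:5](OC)[CH2:4]1`

Each of the two reactions drawn here, read from left to right, is a 1,3-dipolar cycloaddition of an azomethine ylide to an alkene.

Same in both reactions: the alkene partner and the reacting core of the dipole. The alkene has C5 carrying a methoxy group and C4 as its methylene end, with a double bond between them. In the dipole, N1 bears a methyl group and the formal plus charge, with a double bond to C6 and a single bond to C7; C7 is a methylene carbon with the formal minus charge. Two bonds form in each reaction: C6-C4 and C7-C5. C6-N1 drops to a single bond, and C4-C5 drops to a single bond; nothing breaks outright as drawn. The one change is the group on C6: in the hydrogen member C6 is a methylene end, and in the vinyl member C6 carries a vinyl group in place of one hydrogen. That group sits directly on a reacting atom, one that gains a bond. Each product is a neutral pyrrolidine, a five-membered ring of N1, C6, C4, C5 and C7, with the methyl group on N1 and the methoxy group on C5. In the hydrogen member's product C6 is a ring methylene; in the vinyl member's product it carries the vinyl group.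

No structure is optimised anew for either level: the geometries are those of B3LYP-D3(BJ)/def2-SVP; both members' barriers are counted from the separated molecules; electronic energy and the gas phase apply to every barrier here; which barrier is the lower is said only for gaps over 1.0 kcal/mol.

At M06-2X/def2-TZVP, the hydrogen member has a barrier of 2.9 kcal/mol and the vinyl member one of 6.4 kcal/mol; the gap is 3.5 kcal/mol, and the lower barrier is the hydrogen member's.

The hydrogen member's barrier stands at 2.8 kcal/mol and the vinyl member's at 5.5 kcal/mol at ωB97M-V/def2-TZVP: the two lie 2.7 kcal/mol apart, and the hydrogen member has the lower barrier.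

Going from M06-2X/def2-TZVP to ωB97M-V/def2-TZVP, the barrier of the hydrogen member moves by -0.1 kcal/mol, that of the vinyl member by -0.9 kcal/mol; the gap, the vinyl member's barrier less the hydrogen member's, goes from +3.5 kcal/mol to +2.7 kcal/mol: a move of 0.8 kcal/mol.

Across 128 counted pairs of 141 reactions in this class, the same change of level moves a barrier by 0.2 kcal/mol in the median and a pair's gap by 0.2 kcal/mol, sizes without sign; eight of ten gaps move by 0.4 kcal/mol or less; among the 89 pairs with a called gap at M06-2X/def2-TZVP the order is the same at ωB97M-V/def2-TZVP for 85, the other way round for none and too close to call for 4; this pair is one of those counted.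

If a further pair of this class is in question, the gap at M06-2X/def2-TZVP stands for the gap at ωB97M-V/def2-TZVP, give or take 0.4 kcal/mol in eight cases of ten; a barrier's own median move, 0.2 kcal/mol, does not exceed a gap's 0.2 kcal/mol; none of these numbers says how accurate either level is.

This pair's own move of the gap, 0.8 kcal/mol, lies beyond the 0.4 kcal/mol that covers eight cases of ten; the order of the two holds, with the hydrogen member the lower at M06-2X/def2-TZVP as at ωB97M-V/def2-TZVP.

How often such an estimate holds was counted on some computed cases of the class; for further cases it may hold less often.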